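A: On seeing `N#CCNC=O` drawn beside `[C-]#[N+]CNC=O`, the forecaster pictured a shift of the methylene carbon from one end of the cyano group to the other. In the labelled reaction, `O=CN[CH2:7][C:9]#[N:3]>>O=CN[CH2:7][N+:3]#[C-:9]`, C7-C9 breaks and C7-N3 forms, while C9 and N3 stay joined on both sides.

B: So the three reacting atoms make a ring of three at the saddle point. What did the forecaster expect of its look?

A: It reasoned that C7 would bridge C9 and N3 at once. The forecaster expected roughly equal distances from C7 to both ends of the cyano group. It thought that the old bond would be stretched beyond a single bond, and that the new bond would be somewhat shorter, since nitrogen is the smaller atom.

B: And the position along the path?

A: The forecaster judged that a near-symmetric bridge should make the transition state central.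

B: C7 also carries the formamido nitrogen. Did that enter the guess for the barrier?

A: Yes. The forecaster reasoned that the lone pair of that nitrogen could support positive character building on C7 as the old bond lengthens. It expected this help to stay limited, because the cyanide fragment was thought to be a poor partner for ionization without a medium around it. The forecaster concluded that the barrier should lie in the range of alkyl shifts across a nitrile, somewhat reduced.

B: Then the geometry. Where does the calculation put C7?

A: The starting structure has C7-C9 measuring 1.47 Å at the reactant end of the path. The saddle point shows C7-N3 at 1.94 Å and C7-C9 at 1.88 Å at the transition state, with a single imaginary frequency of 410i cm-1. The guess that the new bond would be the shorter of the two does not hold. At the far side the calculation gives C7-N3 measuring 1.43 Å at the product end of the path, and the path has a single stage.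

B: How far have the two bonds changed there?

A: A word on terms: by bond order is meant the Wiberg bond order in the IAO basis, by charge the IAO charge, at B3LYP-D3(BJ)/def2-SVP. The calculation gives C7-C9 with a bond order of 0.48 at the transition state and C7-N3 with a bond order of 0.38. On the average, the two forming and breaking bonds have made 46% of their change in bond order on average.

B: Does C7 carry positive character?

A: For C7 the calculation gives a charge of -0.17 e on C7 at the reactant end of the path and then a charge of -0.04 e on C7 at the transition state. For C9 it gives a charge of 0.12 e on C9 at the reactant end of the path and then a charge of -0.13 e on C9 at the transition state.

B: Now the energy. What is the convention?

A: As follows: barriers are counted from the minimum at the reactant end of the path; unless something else is named they are given in electronic energy, in the gas phase, at ωB97M-V/def2-TZVP//B3LYP-D3(BJ)/def2-SVP. The climb to the three-membered ring comes out in the calculation as a barrier of 53.2 kcal/mol in electronic energy above the minimum at the reactant end of the path at ωB97M-V/def2-TZVP//B3LYP-D3(BJ)/def2-SVP in the gas phase.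

B: Go through the guesses, the new bond to begin with.

A: On that length, the blind forecast of 1.85 Å for C7-N3 at the transition state came out 0.09 Å too short, which counts as a hit.

B: And the old bond?

A: There the forecast of 1.90 Å for C7-C9 came out 0.02 Å too long, which counts as a hit.

B: The position?

A: On that point, the blind forecast that the transition state would be central holds: this is a central transition state.

B: And the height?

A: On the height, the blind forecast of 50.0 kcal/mol for the barrier in electronic energy above the minimum at the reactant end of the path at ωB97M-V/def2-TZVP//B3LYP-D3(BJ)/def2-SVP in the gas phase came out 3.2 kcal/mol too low.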